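`C(#Cc1ccc2c(c1)OC[C:5]2=[O:6])c1ccccc1.[FeH2:3]<-1<-2(<-[P](C)(C)CC[NH:7]2CC[P:4]1(C)C)<-[C-]#[O+]`

I begin with what stays put. On both sides of the step, the alkyne links a phenyl ring to a benzene ring, that benzene ring stays fused to a ring holding an ether oxygen, and carbon monoxide and H3a stay on Fe3. The pincer stays whole too. Here is the step: `C(#Cc1ccc2c(c1)OC[C:5]2=[O:6])c1ccccc1.[FeH2:3]<-1<-2(<-[P](C)(C)CC[NH:7]2CC[P:4]1(C)C)<-[C-]#[O+]>>[FeH+:3]<-1<-2(<-[C-]#[O+])<-[NH:7](CC[P:4]1(C)C)CC[P]2(C)C.C(#Cc1ccc2c(c1)OC[C@@H:5]2[O-:6])c1ccccc1`. The step is the shift of a hydride from a pincer complex of iron to a carbonyl group, as far as the ion pair. I read the drawing first, partner by partner. The two molecules form one complex at the start. The neural network potential OrbMol v2 gave both geometries and energies. Now I look at the metal. The ligands on Fe3 at the start include carbon monoxide and an amine pincer with two dimethylphosphino arms, and H3b and H3a sit on Fe3 as well. Ethylene bridges join N7 to each phosphorus atom, and P4 is one of those atoms. N7 carries H7. On the organic partner, C5 is a ketone carbon bonded to O6, and its ring also holds the ether oxygen and a methylene group.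

Which atoms move? By the drawing, C5-H3b forms while Fe3-H3b breaks. After the step the drawing puts a plus charge on Fe3 and a minus charge on O6, and C5 becomes a stereocentre carrying the former H3b. Does H3b part from Fe3 entirely? The drawing omits it, but at the end H3b is still held by Fe3 as well. Where does H7 end up? H7 stays on N7, and at the end it holds O6 in an ion pair, and its own move was not followed. What about bond lengths before the step and after the step? Bond lengths at the start and the end are left out, as too few were checked.

I turn to the moving hydrogen. C5-H3b is 1.59 Å in the transition state, and Fe3-H3b is 1.64 Å in the transition state. Then I go to the ketone end. At the transition state O6-C5 measures 1.24 Å, and O6···H7 measures 2.01 Å in the transition state. I check the amine next. N7-H7 measures 1.03 Å in the transition state. The frame around iron comes last. Fe3-N7 reads 2.07 Å in the transition state, and Fe3-P4 reads 2.20 Å at the saddle. At the saddle point Fe3-H3a stands at 1.54 Å.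

Now the energies. OrbMol v2 imitates ωB97M-V/def2-TZVPD, and a small network taught at this level on like steps corrected the electronic energies. Which spin state do they belong to? The complex was taken as a singlet throughout. Barriers are counted from the first minimum, in gas-phase electronic energy. From there the path takes a climb of 6.9 kcal/mol to the saddle point. The start is one located arrangement of the partners, in one conformer, which need not be the lowest. What lies after the step? The second minimum sits 3.9 kcal/mol above the first. I set the forward and reverse climbs side by side. In one direction, forward or back, the barrier is near the method's error. One last item stays on my list. The electronic energies hold no zero-point energy, and a hydrogen moves in this step.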